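Student: In `C[C:2]1=[CH:4][C@H:1](c2ccccc2)[S:9](=O)(=O)[CH2:6]1>>C[C:2](/[CH:4]=[CH:1]\c1ccccc1)=[CH2:6].O=[S:9]=O`, which bonds have to be made and which have to be broken?

Tutor: C1-S9 and C6-S9 break, C1-C4 rises to a double bond, C2-C6 rises to a double bond, and C4-C2 drops to a single bond. As drawn, from left to right, this step is a cheletropic loss of sulfur dioxide from a 3-sulfolene to a diene. Let us look at each molecule in turn. The reactant, `C[C:2]1=[CH:4][C@H:1](c2ccccc2)[S:9](=O)(=O)[CH2:6]1`, is a five-membered ring built from S9, C1, C4, C2 and C6. S9 carries two oxygens, each joined by a double bond, and it is bonded to the ring carbons C1 and C6. C1 bears a phenyl group and one hydrogen and is a stereocentre as drawn. C4 bears one hydrogen, C2 bears a methyl group, and C6 is a methylene group. Two molecules stand on the right. One is `[CH2:6]=[C:2](C)/[CH:4]=[CH:1]\c1ccccc1`, an open chain with C6 as its methylene end and C1, with its phenyl group and hydrogen, at the other end of the diene. In this chain, C1 is a stereocentre no longer, and the phenyl group and C2 stand on the same side of the double bond between C1 and C4. The other molecule is sulfur dioxide, `O=[S:9]=O`, in which S9 is bonded to its two oxygens alone.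

All energies are electronic energies in the gas phase; reaction energies are differences between the separate, relaxed molecules of the two sides; the geometries come from B3LYP-D3(BJ)/def2-SVP and stay the same at both levels. This step's reaction energy is 4.7 kcal/mol at B3LYP/def2-SVP and 12.1 kcal/mol at B3LYP-D3(BJ)/def2-SVP, a shift of +7.4 kcal/mol. Within the class, over 493 counted steps, the same change of level shifts the reaction energy by +7.6 kcal/mol in the median, by +6.3 kcal/mol to +10.1 kcal/mol in eight of ten; this step is among those counted and lies inside that span. For a further step of this class, add 7.6 kcal/mol to the value at B3LYP/def2-SVP, and the result estimates its reaction energy at B3LYP-D3(BJ)/def2-SVP, give or take 2.5 kcal/mol (how far the span above reaches from its median); the margin tells how well the one level can stand in for the other in this class, not how accurate either is. This step by the rule: 4.7 kcal/mol plus 7.6 kcal/mol comes to 12.3 kcal/mol; at B3LYP-D3(BJ)/def2-SVP the calculation gives 12.1 kcal/mol; the difference, 0.2 kcal/mol, is inside the margin. On the same geometries the more reliable ωB97M-V/def2-TZVP gives this step a reaction energy of +20.7 kcal/mol.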